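`Fc1ccc([Se@:2]([CH2:8][CH3:9])=[O:4])cc1`

Selenium, Se2, carries three groups in the drawing: a benzene ring with fluorine at the far end, the oxygen O4, and an ethyl group. That ethyl group is bound through C8, which has two hydrogens. Next to it stands C9, the end carbon, which carries H9 and two more hydrogens. The step as drawn is `Fc1ccc([Se@:2]([CH2:8][CH3:9])=[O:4])cc1>>[CH2:9]=[CH2:8].Fc1ccc([Se:2][OH:4])cc1`. The step drawn here, read from left to right, is a selenoxide syn elimination. In the drawing, H9-O4 forms, H9-C9 breaks and C8-Se2 breaks, while C9-C8 rises to a double bond and Se2-O4 drops to a single bond. The two carbons leave as ethylene, and selenium keeps O4, which now carries the former H9.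

From the structures one would expect an easy step, with a basic oxygen reaching for H9 and a weak carbon-selenium bond giving way. The forecaster reasoned that the effects of the fluorinated ring would roughly cancel. It thought that the plain ethyl group would give no special help at C9. The forecaster argued that breaking a primary carbon-hydrogen bond would keep the barrier from being very low. On the overall balance, the forecaster reasoned that the new oxygen-hydrogen bond and carbon-carbon pi bond would nearly pay for the bonds lost. It expected the balance to come out on the uphill side.

Now for the climb itself. Unless something else is named, an energy here is an electronic energy at ωB97M-V/def2-TZVP on geometries from B3LYP-D3(BJ)/def2-SVP in the gas phase, and a barrier is counted from the reactant at its lowest located minimum. For this step the calculation arrives at a barrier in electronic energy above the reactant at its lowest located minimum at ωB97M-V/def2-TZVP//B3LYP-D3(BJ)/def2-SVP in the gas phase that comes to 26.9 kcal/mol. The blind forecast of 22.0 kcal/mol for the barrier in electronic energy above the reactant at its lowest located minimum at ωB97M-V/def2-TZVP//B3LYP-D3(BJ)/def2-SVP in the gas phase was 4.9 kcal/mol too low.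

A chemist may also start the count where the path itself starts, and that gives a barrier in electronic energy above the minimum at the reactant end of the path at ωB97M-V/def2-TZVP//B3LYP-D3(BJ)/def2-SVP in the gas phase that comes to 26.9 kcal/mol.

The same structures can be priced by other methods. On the geometries optimised at B3LYP-D3(BJ)/def2-SVP, the saddle point's and those of the minima on both sides, the barrier in electronic energy above the reactant at its lowest located minimum in the gas phase comes to 19.1 kcal/mol at B3LYP-D3(BJ)/def2-SVP, 26.0 kcal/mol at M06-2X/def2-TZVP, 24.8 kcal/mol at ωB97X-D/def2-SVP and 26.9 kcal/mol at ωB97M-V/def2-TZVP. Measured against the method that made the geometries, going from B3LYP-D3(BJ)/def2-SVP to M06-2X/def2-TZVP//B3LYP-D3(BJ)/def2-SVP, in electronic energy in the gas phase, raises the barrier, counted from the reactant at its lowest located minimum, by 6.9 kcal/mol. In the same way, going from B3LYP-D3(BJ)/def2-SVP to ωB97X-D/def2-SVP//B3LYP-D3(BJ)/def2-SVP, in electronic energy in the gas phase, raises the barrier, counted from the reactant at its lowest located minimum, by 5.7 kcal/mol.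

That leaves where the step leads. The path closes on a 0.8 kcal/mol reaction energy in electronic energy between the minima at the two ends of the path at ωB97M-V/def2-TZVP//B3LYP-D3(BJ)/def2-SVP in the gas phase. It also carries a -1.2 kcal/mol reaction energy in electronic energy between the minima at the two ends of the path at B3LYP-D3(BJ)/def2-SVP in the gas phase. The step has a 6.1 kcal/mol reaction energy in electronic energy between the separate, relaxed molecules of the two sides at ωB97M-V/def2-TZVP//B3LYP-D3(BJ)/def2-SVP in the gas phase. The blind forecast of 4.0 kcal/mol for the reaction energy in electronic energy between the separate, relaxed molecules of the two sides at ωB97M-V/def2-TZVP//B3LYP-D3(BJ)/def2-SVP in the gas phase was 2.1 kcal/mol too low.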